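`C[C:6]#[N+:7][C-:3](F)[CH:5]=[CH2:1]`

Fluorine sits on C3 and a methyl group sits on C6 in `C[C:6]#[N+:7][C-:3](F)[CH:5]=[CH2:1]>>C[C:6]1=[N:7][C:3](F)=[CH:5][CH2:1]1`. As drawn, from left to right, this step is a 1,5-electrocyclisation of a C-vinyl nitrile ylide. Reading along the reactant `C[C:6]#[N+:7][C-:3](F)[CH:5]=[CH2:1]` from the methyl group, the atoms of the open chain come in the sequence C6, N7, C3, C5, C1. C6 carries the methyl group and a triple bond to N7, and it bears no hydrogen. N7 has the formal positive charge and no substituent of its own; its two neighbours are C6 and C3. C3 has the formal negative charge and the fluorine, and a single bond joins it to C5. C5 carries one hydrogen and a double bond to C1. C1 is a methylene end with two hydrogens. The two ends of the chain, C6 and C1, are unbonded in the reactant. No hydrogen moves and no group leaves in this step, and no bond is drawn as broken. One bond forms, C6-C1, and it closes the ring. C5-C1 drops to a single bond, and C3-C5 rises to a double bond. The carbon-nitrogen triple bond of the reactant is drawn as a double bond on the right-hand side. The product `C[C:6]1=[N:7][C:3](F)=[CH:5][CH2:1]1` is a neutral five-membered ring with one nitrogen, and neither formal charge remains in it. C1 is now the ring's methylene, bonded to C5 and C6, and C6 keeps its methyl group beside the new bond. Both barriers are electronic energies in the gas phase, counted from the reactant at its lowest located minimum, on geometries from B3LYP-D3(BJ)/def2-SVP. Between B3LYP-D3(BJ)/def2-SVP and B3LYP-D3(BJ)/def2-TZVP this step's barrier moves by -0.6 kcal/mol: from 11.6 kcal/mol to 11.0 kcal/mol. Of its class 66 steps are computed alike: for them that move has a median of -0.7 kcal/mol, and eight of ten lie between -1.2 kcal/mol and -0.5 kcal/mol: this step lies inside that span. The barrier at B3LYP-D3(BJ)/def2-SVP with the class's median added came within 0.5 kcal/mol of the barrier at B3LYP-D3(BJ)/def2-TZVP in eight of ten or more of these steps: allow for as much on a next step of the class. This step's own sum, 10.9 kcal/mol, misses its barrier at B3LYP-D3(BJ)/def2-TZVP by 0.1 kcal/mol: within the allowance; taken as it is, the barrier at B3LYP-D3(BJ)/def2-SVP misses that at B3LYP-D3(BJ)/def2-TZVP by 0.6 kcal/mol; this step is itself among the 66 steps counted.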